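I start from the drawing, `O=[N+]([O-])[C@H]1[C@H](C(F)(F)F)[C@@H:5]2[C:4](=O)[O:6][C@H:1]1[CH:3]=[CH:7]2>>O=[C:4]=[O:6].O=[N+]([O-])[C@H]1[C@H](C(F)(F)F)[CH:5]=[CH:7][CH:3]=[CH:1]1`, and from two bonds: C5-C4 breaks and C1-O6 breaks. No bond is drawn as forming. The rest is a change of bond type along the ring and in the leaving bridge. C5-C7 rises to a double bond. C3-C1 rises to a double bond. C7-C3 drops to a single bond. O6-C4 rises to a double bond. C4 and O6 leave with the carbonyl oxygen as carbon dioxide. The nitro group and the trifluoromethyl group stay on the ring that remains.

The step drawn here, read from left to right, is a retro-Diels-Alder loss of carbon dioxide from the bicyclic adduct of a 2-pyrone and an alkene.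

So I have one saddle point to place. How high is it? Does its height move when I change the kind of energy? From which point do I count? I settle the convention now. Barriers are counted from the reactant at its lowest located minimum; unless something else is named they are given in electronic energy, in the gas phase, at ωB97M-V/def2-TZVP//B3LYP-D3(BJ)/def2-SVP.

I begin with the bare electronic energy. The calculation has a barrier above the reactant at its lowest located minimum, in electronic energy at ωB97M-V/def2-TZVP//B3LYP-D3(BJ)/def2-SVP in the gas phase that comes to 40.2 kcal/mol.

Zero-point energy is my next kind. The step now shows a barrier above the reactant at its lowest located minimum, in electronic energy with zero-point energy at ωB97M-V/def2-TZVP//B3LYP-D3(BJ)/def2-SVP in the gas phase that comes to 37.7 kcal/mol. I check the same change on the geometry level. At B3LYP-D3(BJ)/def2-SVP in the gas phase, electronic energy with zero-point energy in place of electronic energy lowers the barrier, counted from the reactant at its lowest located minimum, by 2.5 kcal/mol.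

Next I write down a barrier above the reactant at its lowest located minimum, in enthalpy at ωB97M-V/def2-TZVP//B3LYP-D3(BJ)/def2-SVP in the gas phase that comes to 38.0 kcal/mol. Again I check the geometry level. At B3LYP-D3(BJ)/def2-SVP in the gas phase, enthalpy in place of electronic energy lowers the barrier, counted from the reactant at its lowest located minimum, by 2.2 kcal/mol.

Now free energy, in its harmonic form. Here the step has a barrier above the reactant at its lowest located minimum, in free energy (harmonic, 1 atm) at ωB97M-V/def2-TZVP//B3LYP-D3(BJ)/def2-SVP in the gas phase that comes to 37.2 kcal/mol. The same check again. At B3LYP-D3(BJ)/def2-SVP in the gas phase, free energy (harmonic, 1 atm) in place of electronic energy lowers the barrier, counted from the reactant at its lowest located minimum, by 3.0 kcal/mol.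

I turn to the soft vibrations. In the treatment after Grimme, each vibration's entropy lies between that of a harmonic oscillator and that of a free rotor, the softer the vibration the closer to the rotor, while zero-point energy and enthalpy stay harmonic. With that treatment I note a barrier above the reactant at its lowest located minimum, in free energy (low modes after Grimme, 1 atm) at ωB97M-V/def2-TZVP//B3LYP-D3(BJ)/def2-SVP in the gas phase that comes to 37.3 kcal/mol.

The standard state is my next switch. For the harmonic form I note a barrier above the reactant at its lowest located minimum, in free energy (harmonic, 1 M) at ωB97M-V/def2-TZVP//B3LYP-D3(BJ)/def2-SVP in the gas phase that comes to 37.2 kcal/mol. For the Grimme form I note a barrier above the reactant at its lowest located minimum, in free energy (low modes after Grimme, 1 M) at ωB97M-V/def2-TZVP//B3LYP-D3(BJ)/def2-SVP in the gas phase that comes to 37.3 kcal/mol.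

Where does the count start? One molecule goes in, and the path has a minimum of its own at that end. I count from that minimum as well. The calculation has a barrier above the minimum at the reactant end of the path, in electronic energy at ωB97M-V/def2-TZVP//B3LYP-D3(BJ)/def2-SVP in the gas phase that comes to 40.2 kcal/mol.

Where does the step lead? The step has a reaction energy between the minima at the two ends of the path, in electronic energy at ωB97M-V/def2-TZVP//B3LYP-D3(BJ)/def2-SVP in the gas phase that comes to -7.9 kcal/mol. The step also has a reaction energy between the minima at the two ends of the path, in electronic energy at B3LYP-D3(BJ)/def2-SVP in the gas phase that comes to -11.0 kcal/mol.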